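`C[B:8](C)[C@H:9]1[CH:2]=[CH:1][C:5](c2ccc(F)cc2)=[CH:4]1`

The molecule is built on a five-membered carbon ring. Boron B8 carries two methyl groups and is bonded to C9, the one saturated ring carbon, which has C2 and C4 as neighbours. The fluorophenyl group sits on C5, which is double-bonded to C4 and single-bonded to C1, and C1 is double-bonded to C2.

What changes between the two sides? The step as drawn is `C[B:8](C)[C@H:9]1[CH:2]=[CH:1][C:5](c2ccc(F)cc2)=[CH:4]1>>C[B:8](C)[C@@H:2]1[CH:9]=[CH:4][C:5](c2ccc(F)cc2)=[CH:1]1`. Boron changes its carbon partner: B8-C2 forms and B8-C9 breaks. Around the ring, C2-C1 and C5-C4 each drop to a single bond, while C9-C4 and C1-C5 each rise to a double bond.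

As drawn, from left to right, this step is a [1,5]-sigmatropic shift of a boryl group around a cyclopentadiene ring.

The two sides of this step are mirror images of one molecule, which a drawing without stereo marks does not show: the step is degenerate.

How high should the passage of boron be, judging from the structures alone? One would expect boron to bridge C9 and C2 at the saddle point. The forecaster reasoned that the vacant orbital on boron should stabilise this bridge. The forecaster concluded that the barrier should be low.

Where should the step end? The forecaster reasoned that both isomers would keep the aryl group on a double bond conjugated with the second double bond. It expected the product to be favoured because it mistakenly thought that the aryl group would sit at a more delocalised internal position, when in fact that group holds an equivalent internal position on both sides. The forecaster concluded that the step should be slightly exothermic.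

How high is the climb in the calculation? For this question, what follows is electronic energy at ωB97M-V/def2-TZVP on geometries from B3LYP-D3(BJ)/def2-SVP in the gas phase wherever nothing else is named, with each barrier counted from the reactant at its lowest located minimum. The calculation finds a 4.2 kcal/mol barrier in electronic energy above the reactant at its lowest located minimum at ωB97M-V/def2-TZVP//B3LYP-D3(BJ)/def2-SVP in the gas phase. On the height of the climb, the blind forecast of 9.0 kcal/mol for the barrier in electronic energy above the reactant at its lowest located minimum at ωB97M-V/def2-TZVP//B3LYP-D3(BJ)/def2-SVP in the gas phase came out 4.8 kcal/mol too high.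

Does this number depend on the level of theory? Keeping the structures of the saddle point and of the minima on both sides as B3LYP-D3(BJ)/def2-SVP gave them, the barrier in electronic energy above the reactant at its lowest located minimum in the gas phase is 4.8 kcal/mol at B3LYP-D3(BJ)/def2-SVP, 5.3 kcal/mol at B3LYP/6-31G(d), 2.6 kcal/mol at M06-2X/6-31G(d), 2.2 kcal/mol at PBE0-D3(BJ)/def2-SVP and 4.2 kcal/mol at ωB97M-V/def2-TZVP.

Three of these levels can now be set against the level of the geometries. Going from B3LYP-D3(BJ)/def2-SVP to B3LYP/6-31G(d)//B3LYP-D3(BJ)/def2-SVP, in electronic energy in the gas phase, moves the barrier, counted from the reactant at its lowest located minimum, by 0.5 kcal/mol, which counts as about the same. In the second comparison, going from B3LYP-D3(BJ)/def2-SVP to M06-2X/6-31G(d)//B3LYP-D3(BJ)/def2-SVP, in electronic energy in the gas phase, lowers the barrier, counted from the reactant at its lowest located minimum, by 2.2 kcal/mol. In the third, going from B3LYP-D3(BJ)/def2-SVP to PBE0-D3(BJ)/def2-SVP//B3LYP-D3(BJ)/def2-SVP, in electronic energy in the gas phase, lowers the barrier, counted from the reactant at its lowest located minimum, by 2.6 kcal/mol.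

Where does the step lead? The path closes with a 0.1 kcal/mol reaction energy in electronic energy between the minima at the two ends of the path at ωB97M-V/def2-TZVP//B3LYP-D3(BJ)/def2-SVP in the gas phase. The geometries' own level gives a 0.0 kcal/mol reaction energy in electronic energy between the minima at the two ends of the path at B3LYP-D3(BJ)/def2-SVP in the gas phase. The step also has a 0.0 kcal/mol reaction energy in electronic energy between the separate, relaxed molecules of the two sides at ωB97M-V/def2-TZVP//B3LYP-D3(BJ)/def2-SVP in the gas phase. The blind forecast of -1.5 kcal/mol for the reaction energy in electronic energy between the separate, relaxed molecules of the two sides at ωB97M-V/def2-TZVP//B3LYP-D3(BJ)/def2-SVP in the gas phase came out 1.5 kcal/mol too low, which counts as a hit.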